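Which bonds change in `CC(=O)OC[C@:9]12[CH:6]=[CH:7][C@H:4]([CH2:2][CH2:5]1)[C:3](C#N)=[C:11]2C#N>>CC(=O)OC[c:9]1[cH:6][cH:7][cH:4][c:3](C#N)[c:11]1C#N.[CH2:2]=[CH2:5]`, and how high is the barrier?

Good question; start with the groups on the atoms that react. C9 is a bridgehead. It carries the acetoxymethyl group, a methylene joined to the oxygen of an acetate ester, and its three ring neighbours are C5, C6 and C11. C4 is the other bridgehead and carries a hydrogen; its ring neighbours are C2, C7 and C3. Three bridges of two carbons each link these two bridgeheads. One bridge is the saturated pair C2 and C5, two methylene groups. One is the double bond between C6 and C7, with a hydrogen on each carbon. The third is the double bond between C3 and C11, with a cyano group on each carbon, and C11 is the neighbour of C9.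

Now read the right-hand side. The six atoms C9, C6, C7, C4, C3 and C11 already form a ring in the reactant, and that ring is the benzene ring of `CC(=O)OC[c:9]1[cH:6][cH:7][cH:4][c:3](C#N)[c:11]1C#N`. C2 and C5 leave as `[CH2:2]=[CH2:5]`. So C9-C5 breaks and C4-C2 breaks in the same step, and C2-C5 rises to a double bond. Within the ring, C9-C6, C9-C11, C7-C4 and C4-C3 gain double-bond character, while C6-C7 and C3-C11 give up double-bond character. Read backward, the step is a cycloaddition of ethylene across C9 and C4 of that ring.

Each number in a solvent rests on single points at the gas-phase geometries, in electronic energy at B3LYP-D3(BJ)/def2-SVP, and is set against the gas phase; the barrier is counted from the minimum at the reactant end of the path; up to 0.5 kcal/mol counts as about the same. For this step the calculation finds a barrier of 29.6 kcal/mol in the gas phase. In acetonitrile the conductor-like model lowers the barrier by 1.0 kcal/mol and SMD lowers it by 0.4 kcal/mol: the second counts as about the same as in the gas phase. The two cyano groups remain on C3 and C11 in `CC(=O)OC[c:9]1[cH:6][cH:7][cH:4][c:3](C#N)[c:11]1C#N`, and the acetoxymethyl group remains on C9. In toluene the conductor-like model lowers the barrier by 0.6 kcal/mol and SMD raises it by 0.2 kcal/mol: the second counts as about the same as in the gas phase. The bonds that change all lie in the bicyclic core, and the ester group and the cyano groups keep theirs. Between the two solvents in the conductor-like model the barrier differs by 0.4 kcal/mol, which counts as about the same. Charges are IAO charges. As drawn, the labelled atoms are the bridgeheads C9 and C4, the alkene carbons C6 and C7, the cyano-bearing carbons C3 and C11 and the methylene carbons C2 and C5, and at them C9-C5 and C4-C2 break, C2-C5 rises to a double bond, C9-C6, C9-C11, C7-C4 and C4-C3 gain double-bond character, and C6-C7 and C3-C11 give up double-bond character. At the transition state the labelled atoms bear about as much charge, signs aside, as at the reactant end of the path. Of every 100 steps computed alike whose labelled atoms bear about as much charge, signs aside, at the transition state, acetonitrile in the conductor-like model lowers the barrier in 46, leaves it about the same in 36 and raises it in 18: this step is one of the 46 with the lower barrier; in SMD acetonitrile leaves this step's barrier about the same.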